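Start at the reactant end of the path, where every bond is still as drawn on the left of this scheme: `CC(C)/[N:1]=[C:5](\C)[N-:8][N+:6]#[C:9]C(C)C>>CC(C)[n:1]1[c:5](C)[n:8][n:6][c:9]1C(C)C`. The step drawn here, read from left to right, is a ring closure of an N-imidoyl nitrile imine to a 4H-1,2,4-triazole. As a synthetic chemist I do the bookkeeping on the drawing, then ask the calculation for the cost. N1 carries an isopropyl group and is drawn double-bonded to C5. C5 carries a methyl group and is joined to N8, which holds the formal negative charge. N8 is joined to N6, which holds the formal positive charge. N6 is drawn triple-bonded to C9, and C9 carries the other isopropyl group. The five atoms N1, C5, N8, N6 and C9 thus form an open chain with N1 and C9 as its two ends.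

On the right of the scheme stands a five-membered ring. Its ring atoms are N1, C5, N8, N6 and C9, three nitrogens and two carbons. The left and right sides hold the same atoms, so nothing enters or leaves. The one new bond in the drawing is C9-N1, which closes the ring. In the drawn ring, C5-N1 drops to a single bond and N8-C5 rises to a double bond. C9-N6 is a triple bond in the chain and a ring bond on the right. The two formal charges of the chain are gone in the ring.

That settles the drawing; the numbers need some terms. For the energies, unless something else is named, barriers are counted from the minimum at the reactant end of the path and given in electronic energy, in the gas phase, at B3LYP-D3(BJ)/def2-SVP. For the bonds, the charges are IAO charges and the bond orders are of Wiberg's kind, in the IAO basis.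

Along the path the bonds change in one stage. Where does the transition state lie? The transition state lies at 11% of the stretch of the path in which the bonds change. How does that position rate by the bond change itself? Judged by how far the bond change has come at the transition state, 9% (under 40% early, over 60% late), the transition state is early; the per cent of the stretch says where it lies on the way, which is another measure. How high is that transition state? The calculation finds a barrier of 3.6 kcal/mol at B3LYP-D3(BJ)/def2-SVP in the gas phase, in electronic energy, above the minimum at the reactant end of the path. Beside it stands a barrier of 2.2 kcal/mol at ωB97M-V/def2-TZVP//B3LYP-D3(BJ)/def2-SVP in the gas phase, in electronic energy, above the minimum at the reactant end of the path.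

Look at C9-N1 on the path: the point at 11% of the stretch of the path in which the bonds change has an electronic energy at B3LYP-D3(BJ)/def2-SVP in the gas phase of 3.6 kcal/mol above the minimum at the reactant end of the path, with 2.52 Å for C9-N1 (bond order 0.17). At what stage of the stretch is the new bond C9-N1 midway through its change? C9-N1 has made half of its change by 56% of the stretch of the path in which the bonds change. Back to C9-N1: the point at 96% of the stretch of the path in which the bonds change has an electronic energy at B3LYP-D3(BJ)/def2-SVP in the gas phase of 35.5 kcal/mol below the minimum at the reactant end of the path, with 1.51 Å for C9-N1 (bond order 1.10). From the point at 96% of that stretch the energy has 15.4 kcal/mol yet to fall to the minimum at the product end of the path. The step has a reaction energy of -50.9 kcal/mol at B3LYP-D3(BJ)/def2-SVP in the gas phase, in electronic energy, between the minima at the two ends of the path.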